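Begin with what holds on both sides of this step: every bond, every atom's partners and the whole skeleton stay as they are, and you start and end with the same drawing. Here it is: `[N:2]1([C:8]([NH:5]c2sc3CN(C(=O)C)CCc3c2C(=O)OCC)=O)[CH2:1][CH2:6][CH2:7][CH2:3][CH2:4]1`. What moves, then? The motion is a piperidine ring moving out of its chair. Walk around it and you go from N2 through C1, C6, C7, C3 and C4, then back to N2. The ring carbons carry only hydrogens, and the single substituent is on N2, where C8 is bonded. That carbon is a carbonyl carbon and links N2 to N5, the urea's hydrogen-bearing nitrogen. N5 is bonded to a thiophene carbon next to sulfur. The neighbouring thiophene carbon holds an ethyl ester, and the thiophene is fused to a second saturated ring whose nitrogen bears an acetyl group. All of that stands aside while the piperidine folds. Both geometries and energies rest on OrbMol v2, which is a neural network potential. The drawing leaves you three questions: which shape does the ring reach, how deep is its pucker along the way, and what does the urea link on N2 do? The two minima are a chair and a boat-like form. In the chair the ring's puckering amplitude is 0.55 Å, at the transition state 0.60 Å, in the boat-like form 0.74 Å. At the saddle point the twist about C8-N2 (zero when flat) comes to about 0°. The potential stands in for ωB97M-V in def2-TZVPD. And what does the fold cost you? Before you read that off, fix the scale. Energies are gas-phase electronic energy, counted from the first minimum. On that scale the path from the chair crosses a saddle point 5.8 kcal/mol above the start. The barrier belongs to one starting conformer. The end lies 3.1 kcal/mol above the start. From the boat-like form, that leaves 2.7 kcal/mol for the reverse step. This is the first leg of a ring inversion; the way on to the other chair was not computed.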